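In `O=[C:2]1[C:4](O)(O)[C@H:3]1O>>O=[CH:2][C:3](O)=[C:4](O)O`, each of C2, C3 and C4 carries oxygen: C2 is a ketone carbon with its double-bonded oxygen, C4 bears two hydroxyl groups, and C3 bears one hydroxyl group and the hydrogen H3. In this step, as in every member of its class, a carbon-hydrogen bond forms, a carbon-carbon bond breaks, a carbon-hydrogen bond breaks and a carbon-carbon single bond becomes a double bond; the members are steps that start from one molecule, all from two public data sets and recomputed here. Of a structure only the changing bonds, and which of them have an atom in common, decide on membership; 10 non-hydrogen atoms is the largest member's size. The reactant `O=[C:2]1[C@H:3](O)[C:4]1(O)O` is one uncharged molecule, with three hydroxyl groups and one ketone group on a ring of three carbons, and C3 is its one stereocentre as drawn. Two bonds break and one forms. C4-C2 breaks, and that opens the ring between the ketone carbon and the carbon with two hydroxyl groups. C3-H3 breaks and C2-H3 forms, in the same step. C4-C3 rises to a double bond. At the saddle point C2, H3, C3 and C4 form a ring of four atoms. The product `O=[CH:2][C:3](O)=[C:4](O)O` is an open chain and an isomer of the reactant, uncharged as drawn. New in it are the aldehyde group at C2, which now carries the former H3, and the double bond between C3 and C4, with one hydroxyl group on C3 and two on C4. The stereocentre at C3 is gone. In this class one molecule passes through the saddle point; its barriers here are measured from the minimum at the reactant end of the path, at B3LYP-D3(BJ)/def2-SVP, gas phase, on that level's own geometries and harmonic frequencies. At absolute zero the vibrations still hold energy, the zero-point energy; its change up to the saddle point corrects the electronic barrier. With zero-point energy the barrier of this step reads 48.0 kcal/mol, in electronic energy 50.5 kcal/mol: they differ by the correction, -2.5 kcal/mol. Over 270 counted steps of the class: a median correction of -3.7 kcal/mol, -5.7 kcal/mol to -2.9 kcal/mol for four in five; this step's correction lies over that range. With 3.7 kcal/mol taken off, the electronic barrier met the barrier with zero-point energy within 2.0 kcal/mol in at least four of five counted steps; the same serves for a further step of the class. Here: 50.5 kcal/mol less 3.7 kcal/mol leaves 46.8 kcal/mol, against 48.0 kcal/mol computed: 1.2 kcal/mol apart, inside the margin; the margin is the longer of that range's two sides from the median, so a step beyond the end nearer the median can still lie inside it.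

How often such an estimate holds was counted on some computed cases of the class; for further cases it may hold less often.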